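Start with what sits on the reacting atoms in `COC[C@]1(C)C[C@:6]2(C)[N:8]=[N:3][C@H:7]1[N:1]=[N:9]2>>COC[C@]1(C)C[C:6](C)=[N:8][N:3]=[CH:7]1.[N:1]#[N:9]`: C6 carries a methyl group and a methylene neighbour, C7 carries one hydrogen, and the carbon next to C7 is quaternary, with a methyl group and a methoxymethyl group. As drawn, from left to right, this step is a retro-Diels-Alder loss of dinitrogen from the bicyclic adduct of an azine and an alkene. The reactant is a bicycle with C6 and C7 as bridgeheads, joined by three two-atom bridges: the N3-N8 double bond, the N9-N1 double bond, and the pair of the methylene and the quaternary carbon. Every ring in it has six atoms. Two bonds break, C6-N9 and N1-C7, and the bridge of N1 and N9 leaves as dinitrogen, `[N:1]#[N:9]`, with N9-N1 now a triple bond. In the six-membered ring of `COC[C@]1(C)C[C:6](C)=[N:8][N:3]=[CH:7]1`, C6-N8 rises to a double bond, C7-N3 rises to a double bond, and N3-N8 drops to a single bond. C6 and C7 now have three neighbours each. On geometries from B3LYP-D3(BJ)/def2-SVP throughout: electronic energies in the gas phase, with barriers from the reactant at its lowest located minimum. The barrier of this step: 11.3 kcal/mol at M06-2X/def2-TZVP; 12.7 kcal/mol at ωB97M-V/def2-TZVP; the move, +1.4 kcal/mol. The class's own record, 376 steps computed alike: a median move of +1.3 kcal/mol, eight of ten from +1.2 kcal/mol to +1.5 kcal/mol: this step lies inside that span. For a next step computed alike expect the barrier at ωB97M-V/def2-TZVP within 0.2 kcal/mol of its barrier at M06-2X/def2-TZVP plus the class's median: in the class itself that held for eight of ten or more of the steps. With nothing added this step's barriers at M06-2X/def2-TZVP and at ωB97M-V/def2-TZVP lie 1.4 kcal/mol apart; adding the median gives 12.6 kcal/mol and leaves 0.1 kcal/mol: within the allowance. This step belongs to the 376 steps counted.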